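Question: for the addition of an aryl azide to a bromoalkyne, how high is the barrier, how long are the two forming bonds at the saddle point, and where on the path does that saddle point lie?

The forecaster could see the drawn structures, the list of bonds that change, and the level and medium asked about; it saw no computed number at all. The reaction is `Fc1cccc([N:7]=[N+:6]=[N-:3])c1.C[C:5]#[C:1]Br>>C[c:5]1[n:7](-c2cccc(F)c2)[n:6][n:3][c:1]1Br`, and partner A is `[N-:3]=[N+:6]=[N:7]c1cccc(F)c1`, which bears N3, N6 and N7, and partner B is `C[C:5]#[C:1]Br`, which bears C1 and C5. As drawn, N7 carries the fluorophenyl ring and N3 is the free end of the azide. C1 carries bromine and C5 carries the methyl group. N7-C5 forms and N3-C1 forms, so a five-membered ring closes in the product `C[c:5]1[c:1](Br)[n:3][n:6][n:7]1-c1cccc(F)c1`, with the bromine on the carbon next to N3 and the methyl group on the carbon next to N7.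

From the structures alone, the forecaster reasoned that both new bonds would be made in a single pericyclic event. It reasoned that an azide and an alkyne with neither a catalyst nor any other help should face a demanding climb, and that the fluorine on the ring would shift that climb only slightly. For the lengths, the forecaster mistook N3 for the more nucleophilic end, which in an azide is the substituted nitrogen, here N7. The forecaster judged C1 to be the better electrophilic site, thinking that bromine should make the alkyne more receptive at that carbon, but this is probably mistaken, and C5 is the likelier site. From these premises, the forecaster argued that N7, tied to the aryl ring, and C5, tied to the methyl group, would make the more reluctant pair. N3-C1 was therefore expected to be the shorter of the two contacts. The forecaster assumed that the reaction would release a great deal of energy and that both bonds would be only partly made at the saddle point. On the position of the transition state, the forecaster guessed early.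

Geometry comes before energy. The optimised saddle point has an N7-C5 distance of 2.29 Å at the transition state, and on this distance the forecast of 2.30 Å for N7-C5 came out 0.01 Å too long, which counts as a hit. The other contact appears as an N3-C1 distance of 2.14 Å; the forecast of 2.15 Å for N3-C1 came out 0.01 Å too long, which counts as a hit. For reference, the closed ring shows an N7-C5 distance of 1.37 Å at the product end of the path and an N3-C1 distance of 1.35 Å.

How far have the bonds come? A convention is needed here: by bond order is meant the Wiberg bond order in the IAO basis, by charge the IAO charge, at B3LYP-D3(BJ)/def2-SVP. On that scale the computed structure has N7-C5 with a bond order of 0.23 at the transition state and N3-C1 with a bond order of 0.31. Averaged, the two forming bonds have made 21% of their change in bond order on average. As to where the saddle point lies, the blind forecast that the transition state would be early holds: the transition state is early.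

Now the energies, under this convention: unless something else is named, an energy here is an electronic energy at ωB97M-V/def2-TZVP on geometries from B3LYP-D3(BJ)/def2-SVP in the gas phase, and a barrier is counted from the separated molecules. The overall change comes out as a reaction energy of -73.8 kcal/mol in electronic energy between the separate, relaxed molecules of the two sides at ωB97M-V/def2-TZVP//B3LYP-D3(BJ)/def2-SVP in the gas phase. What the two partners pay and recover can be split up: the 18.0 kcal/mol of electronic energy to distort partner A, the 11.4 kcal/mol of electronic energy to distort partner B and the electronic interaction energy of -13.2 kcal/mol between them add up to the barrier of 16.2 kcal/mol in electronic energy above the separated molecules at B3LYP-D3(BJ)/def2-SVP in the gas phase. The climb itself is found as a barrier of 21.6 kcal/mol in electronic energy above the separated molecules at ωB97M-V/def2-TZVP//B3LYP-D3(BJ)/def2-SVP in the gas phase. The blind forecast of 27.0 kcal/mol for the barrier in electronic energy above the separated molecules at ωB97M-V/def2-TZVP//B3LYP-D3(BJ)/def2-SVP in the gas phase came out 5.4 kcal/mol too high.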